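`C[C:8](C)=[CH:5]O.[H]/N=[CH:6]/[NH2:2]`

Four atoms make up the ring in which the bonds change at the saddle point: C5, C6, N2 and C8. The reaction as drawn is `C[C:8](C)=[CH:5]O.[H]/N=[CH:6]/[NH2:2]>>[H]/N=[CH:6]/[CH:5](O)[C:8](C)(C)[NH2:2]`. In this step a carbon-carbon bond forms, a carbon-nitrogen bond forms, a carbon-nitrogen bond breaks and a carbon-carbon double bond becomes a single bond; the steps of its class, steps that start from two molecules, taken from a public data set and computed anew, all share this pattern of bonds between the same elements. Membership goes by the changing bonds and by which of them share an atom, not by what else the molecules bear; the largest member has 10 non-hydrogen atoms. The first molecule is an enol. C5 carries the hydroxyl group and one hydrogen, C8 carries two methyl groups, and a carbon-carbon double bond joins C5 to C8. The second molecule is formamidine. Its carbon, C6, carries one hydrogen, a doubly bonded imine nitrogen with its own hydrogen, and the amino nitrogen N2, which has two hydrogens and a single bond to C6. Keep the labels straight here: N2 is the amino nitrogen, and the imine nitrogen has no label. C5-C6 forms and C8-N2 forms, two new bonds between the two molecules. N2-C6 breaks, which takes the amino group off C6. C8-C5 drops to a single bond. In the product, C6 bears C5 in place of N2. C5 now bears C6 beside its hydroxyl group and its hydrogen, and C8 now bears N2 beside its two methyl groups. The two barriers told here count from the separated molecules; in this class two molecules meet at the saddle point; all at B3LYP-D3(BJ)/def2-SVP in the gas phase, the geometries and harmonic frequencies too. The zero-point energy is the vibrational energy left at absolute zero; the saddle point's share less the starting point's is added to the electronic barrier. This step's barrier: 44.7 kcal/mol in electronic energy, 46.2 kcal/mol with zero-point energy; the correction is +1.5 kcal/mol. 210 of this class's steps give a median correction of +1.1 kcal/mol; their middle four fifths span +0.3 kcal/mol to +1.9 kcal/mol; the step told here lies inside that range. To estimate a further step of this class, add 1.1 kcal/mol to its electronic barrier and expect to be within 0.8 kcal/mol, as for at least four in five counted steps. The rule's answer for this step is 45.8 kcal/mol, the calculated barrier 46.2 kcal/mol; they part by 0.4 kcal/mol: inside the margin.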